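`CS[CH:3]=[C:8]=O.C1C[CH:2]=[CH:5]O1`

The question is how far along its path the saddle point of this step lies, how that position goes with the reaction energy, and whether the step goes with the others of its class. On C3 sits a sulfur atom that carries a methyl group, on C8 an oxygen atom joined by a double bond, on C5 a ring oxygen, and on C2 a ring methylene group. C3, C5 and C2 each carry one hydrogen as well, and C8 carries none. The reaction as drawn is `CS[CH:3]=[C:8]=O.C1C[CH:2]=[CH:5]O1>>CS[C@@H:3]1[C:8](=O)[C@H:5]2OCC[C@@H:2]12`. The step drawn here, read from left to right, is a [2+2] cycloaddition of a ketene with an alkene to a cyclobutanone.

The ketene `CS[CH:3]=[C:8]=O` is an open chain. C3-C8 is a double bond, and C8 is joined to its oxygen by a second double bond, so C8 has just two neighbours. The alkene `[CH:2]1=[CH:5]OCC1` is a five-membered ring of four carbon atoms and one oxygen atom, with one carbon-carbon double bond in it. That double bond is C5-C2. C5 is bonded to the ring oxygen and C2 to a methylene group. A second methylene group links that one to the ring oxygen and closes the ring.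

Two bonds form between the molecules. C3-C2 forms between the carbon bearing the sulfur and the ring carbon bearing the methylene group. C8-C5 forms between the carbon bearing the carbonyl oxygen and the ring carbon bearing the ring oxygen. C3-C8 drops to a single bond, and C5-C2 drops to a single bond. Every atom of both reactants stands in the product.

The product `CS[C@@H:3]1[C:8](=O)[C@H:5]2OCC[C@H:2]21` has a four-membered carbon ring fused to a five-membered ring with one oxygen atom in it. Around the four-membered ring the atoms run C3, C8, C5, C2 and back to C3, and C5 and C2 belong to both rings. C3 bears the sulfur group and one hydrogen. C8 is the carbonyl carbon between C3 and C5. C5 bears the ring oxygen and one hydrogen, and C2 bears the ring methylene group and one hydrogen.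

A bond's progress is the share made of its change in Wiberg bond order from end to end of the path; the energies, electronic, in the gas phase, at B3LYP-D3(BJ)/def2-SVP, count from the complex of the two partners. The barrier comes to 24.2 kcal/mol, the reaction energy to -16.9 kcal/mol. At the saddle point C3-C2 measures 2.74 Å (bond order 0.19) and C8-C5 measures 1.75 Å (bond order 0.58). 42%: so far, on the mean, the two forming bonds have come at the saddle point; over 53 steps of the class, computed alike, the median is 41%, and the middle eight tenths run from 26% to 49%: this step lies inside that span. Cut in two at their median reaction energy, -28.4 kcal/mol, these steps part so: the more downhill half has its saddle points at a median of 30%, the other half at 47%: in this class the bonds have come less far at the saddle points of the more downhill steps; this step is of the less downhill half. Three classes computed alike, in the order of their median reaction energies, each with that median and with the median of how far the bonds have come at its saddle points: a diimide reduction of an alkyne, 67 steps: -89.5 kcal/mol, 15%; this step's class, 53 steps: -28.4 kcal/mol, 41%; a 1,3-dipolar cycloaddition of nitrous oxide to an alkene, 71 steps: +0.9 kcal/mol, 42%. Of every 100 steps of this step's class 0 have the bond in C3-C2's place further along at the saddle point, 100 the one in C8-C5's place, and in 0 the two are level or no call can be made; in this step C8-C5 is the further along. At the more reliable ωB97M-V/def2-TZVP the median reaction energy for the 1,3-dipolar cycloaddition of nitrous oxide to an alkene would be about -5 kcal/mol in place of +0.9 kcal/mol, so over half of the steps counted for it are downhill, not uphill.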